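What happens when this open-chain alcohol closes on itself, and how high is the climb?

Take it slowly and begin with the drawing: `OC/[C:4](=[CH:3]\CCC[CH:2]=[CH2:1])[CH:7]=[CH2:9]>>OC[C:4]1=[CH:7][CH2:9][CH2:1][C@H:2]2CCC[C@@H:3]21`. Follow the labels in the left-hand structure. C4 carries the hydroxymethyl group, and its neighbours are C3 and C7. C3 is double-bonded to C4 and carries a chain of three methylene groups. That chain runs on to C2, which is double-bonded to the terminal carbon C1. C7 is double-bonded to the terminal carbon C9. The double bonds at C3-C4 and C7-C9 are linked through C4-C7, so C3 and C9 are the outer ends of one four-carbon unit. C3-C2 forms and C9-C1 forms. C4-C7 rises to a double bond, while C3-C4, C7-C9 and C2-C1 each drop to a single bond. The right-hand structure has a six-membered ring fused to a five-membered ring.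

As drawn, from left to right, this step is an intramolecular Diels-Alder reaction.

From these structures alone, the forecaster reasoned that neither alkene partner was activated, and that the twist of the trans geometry in the tether should add to the barrier. The forecaster expected both new bonds to form in one event, so the path should run in one stage. It reasoned that the short tether kept C3 and C2 close, so C3-C2 should change before C9-C1. The forecaster expected the transition state to be central.

Now to the calculation. For everything that comes next, the level is B3LYP-D3(BJ)/def2-SVP in the gas phase, the energies are given in electronic energy and a barrier is counted from the minimum at the reactant end of the path, unless something else is named. The charges are IAO charges and the bond orders are of Wiberg's kind, in the IAO basis.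

Follow the path from the reactant end. Where does the transition state lie? The transition state comes at 45% of the stretch of the path in which the bonds change. The blind forecast that the transition state would be central does not hold: the two forming bonds have made 36% of their change in bond order at the transition state, on average: by that measure (under 40% early, over 60% late) it is early; where it lies on the way, in per cent of the stretch, is another measure.

Keep your eye on C3-C2 and C9-C1 next: 49% of the way along the stretch of the path in which the bonds change, the electronic energy at B3LYP-D3(BJ)/def2-SVP in the gas phase lies 18.3 kcal/mol above the minimum at the reactant end of the path; C3-C2 measures 2.19 Å (bond order 0.40), C9-C1 measures 2.22 Å (0.43).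

How high is the climb? The calculation gives a barrier that comes to 22.8 kcal/mol in electronic energy above the minimum at the reactant end of the path at ωB97M-V/def2-TZVP//B3LYP-D3(BJ)/def2-SVP in the gas phase. For the path itself it has a barrier that comes to 18.5 kcal/mol in electronic energy above the minimum at the reactant end of the path at B3LYP-D3(BJ)/def2-SVP in the gas phase. The blind forecast of 27.0 kcal/mol for the barrier in electronic energy above the minimum at the reactant end of the path at B3LYP-D3(BJ)/def2-SVP in the gas phase lies 8.5 kcal/mol over the calculated value.

Do the two bonds change together or one after the other? The blind forecast that C3-C2 would change before C9-C1 along the path does not hold: along the path C9-C1 and C3-C2 change together. C9-C1 and C3-C2 are about equally far along at the transition state. C9-C1 is half changed at 53% of the stretch of the path in which the bonds change, and C3-C2 is half changed at 55% of that stretch.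

As for the course of the path as a whole, the blind forecast that the path would run in one stage holds: the path runs in one stage.

Then check C3-C2 and C9-C1 once again: 97% of the way along the stretch of the path in which the bonds change, the electronic energy at B3LYP-D3(BJ)/def2-SVP in the gas phase lies 22.7 kcal/mol below the minimum at the reactant end of the path; C3-C2 measures 1.68 Å (bond order 0.91), C9-C1 measures 1.68 Å (0.95).

From the point at 97% of that stretch the energy has 16.3 kcal/mol yet to fall to the minimum at the product end of the path. The step has a reaction energy of -39.0 kcal/mol in electronic energy between the minima at the two ends of the path at B3LYP-D3(BJ)/def2-SVP in the gas phase.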